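The groups around the reacting atoms are what I read off `CC(C)/[CH:4]=[S+:7]/[O-:1].C[C:3]#[C:5]C(F)F>>CC(C)[C@H:4]1[S:7][O:1][C:5](C(F)F)=[C:3]1C` at the start. In `CC(C)/[CH:4]=[S+:7]/[O-:1]`, C4 carries an isopropyl group and one hydrogen, and it is double-bonded to S7. S7 in turn holds O1, and the drawing puts a formal plus charge on S7 and a formal minus charge on O1. That gives a chain of three atoms, C4, S7 and O1, with a carbon at one end and an oxygen at the other.

The other molecule, `C[C:3]#[C:5]C(F)F`, is an alkyne. C3 and C5 are joined by a triple bond, C3 carries a methyl group, and C5 carries a difluoromethyl group. The two ends of the triple bond are therefore different: one has a plain methyl group beside it, the other a carbon with two fluorines and one hydrogen.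

Now the product, `C[C:3]1=[C:5](C(F)F)[O:1][S:7][C@@H:4]1C(C)C`. Its ring runs C4, S7, O1, C5, C3 and back to C4, so it has five atoms, and it is drawn with no formal charges. The orientation can be read straight from that ring: O1 is bonded to the carbon with the difluoromethyl group, and C4 is bonded to the carbon with the methyl group. C4 keeps its isopropyl group and its hydrogen, and in the product it holds four different groups. The methyl and difluoromethyl groups stay on the ring, one on each end of the double bond.

At the saddle point the reacting atoms form a ring of five atoms. How high is the barrier to get there?

No structure was relaxed in a solvent: each number there rests on single points at the gas-phase geometries and is set against the gas phase; energies are electronic, at B3LYP-D3(BJ)/def2-SVP, the barrier counted from the complex of the two partners; 0.5 kcal/mol or less counts as about the same. For the closure of this ring the calculation gives a barrier of 18.0 kcal/mol in the gas phase. For acetonitrile, the conductor-like model raises the barrier by 1.7 kcal/mol; SMD raises it by 1.1 kcal/mol. For toluene, the conductor-like model raises the barrier by 0.9 kcal/mol; SMD raises it by 0.5 kcal/mol: the second counts as about the same as in the gas phase. In the conductor-like model the barrier comes out 0.8 kcal/mol higher in acetonitrile than in toluene. Charges are IAO charges. The labelled atoms are O1 and S7, the carbon C4 on S7, and the alkyne carbons C3 and C5: C4-C3 and O1-C5 are new bonds, C4-S7 drops to a single bond, and C3-C5 drops to a double bond. Signs aside, the labelled atoms bear 0.46 e less charge at the transition state than at the reactant end of the path. Take 100 steps computed alike whose labelled atoms bear over 0.10 e less charge, signs aside, at the transition state: acetonitrile in the conductor-like model lowers the barrier in 31 of them, leaves it about the same in 35 and raises it in 34; this step is among the 34 with the higher barrier; in SMD acetonitrile raises this step's barrier. Oxidised sulfur needs a larger basis than def2-SVP. This step's gas-phase barrier is better taken from ωB97M-V/def2-TZVP, which on the same geometries gives 25.3 kcal/mol.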